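Let us begin with what sits on the board. We draw the diene `CC/[CH:7]=[CH:9]/[CH:3]=[CH2:2]`. C2 is a bare methylene end, C3 and C9 are its inner carbons, and C7 at the other end carries the ethyl group. Next to it we draw the alkyne `N#C[C:5]#[CH:8]`. C5 carries the cyano group, C8 carries its hydrogen, and a triple bond joins them. So the two ends of the chain differ, and the two ends of the triple bond differ. We can see two ways of joining them.

On the meta path C2 bonds to C5 and C7 bonds to C8: `CC/[CH:7]=[CH:9]/[CH:3]=[CH2:2].N#C[C:5]#[CH:8]>>CC[C@H:7]1[CH:9]=[CH:3][CH2:2][C:5](C#N)=[CH:8]1`. The new ring then holds the ethyl group on C7 and the cyano group on C5, with C8 between them. On the ortho path C2 bonds to C8 and C7 bonds to C5: `CC/[CH:7]=[CH:9]/[CH:3]=[CH2:2].N#C[C:5]#[CH:8]>>CC[C@@H:7]1[CH:9]=[CH:3][CH2:2][CH:8]=[C:5]1C#N`. Here C7 and C5, with their two groups, end up as neighbours in the ring. On either path C3-C9 rises to a double bond, while C2-C3 and C9-C7 each drop to a single bond. Each path forms two bonds, and at the transition state the reacting atoms form a ring of six atoms. In both product rings C5 and C8 are joined by a double bond, and so are C3 and C9.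

What should the structures alone lead us to? The forecaster reasoned that the ethyl group on C7 would make the frontier orbital of the diene largest at C2. It reasoned that the cyano group on C5 would leave the largest accepting coefficient on C8. The forecaster expected that joining C2 to C8 would be the best orbital match. The forecaster thought that the meta path would be mismatched at both ends, and that the ortho path would have the lower barrier.

Unless something else is named, barriers are counted from the separated molecules and given in electronic energy, in the gas phase, at ωB97M-V/def2-TZVP//B3LYP-D3(BJ)/def2-SVP. Now for the two barriers: the blind forecast that the ortho path would have the lower barrier does not hold: the barrier in electronic energy above the separated molecules at ωB97M-V/def2-TZVP//B3LYP-D3(BJ)/def2-SVP in the gas phase on the ortho path, 18.4 kcal/mol, and that on the meta path, 19.0 kcal/mol, are about the same. Written as a gap between the paths, the barrier in electronic energy above the separated molecules at ωB97M-V/def2-TZVP//B3LYP-D3(BJ)/def2-SVP in the gas phase of the meta path and that of the ortho path lie 0.6 kcal/mol apart, which counts as about the same. The ortho path and the meta path lie too close to name a winner.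

What do the two transition states look like? Our yardstick for the new bonds comes from the computed structures: bond orders are Wiberg bond orders in the IAO basis and charges are IAO charges, at B3LYP-D3(BJ)/def2-SVP. On the meta path, C2-C5 has covered 21% of the way to its product bond order at the meta transition state, and C7-C8 has covered 34% of the way to its product bond order. Moving across the board to the ortho path, C2-C8 has covered 41% of the way to its product bond order at the ortho transition state, and C7-C5 has covered 15% of the way to its product bond order. At the ortho transition state, C2-C8 is further along than C7-C5. The transition state is early in both paths.

Charges next. At the ends of the chain, the two paths are about the same in the charge on C2 and the charge on C7, all at the transition state. For the alkyne carbons we write the two transition states in two columns. The ortho transition state has a charge of -0.13 e on C8 at the ortho transition state and a charge of -0.10 e on C5. The meta transition state has a charge of -0.15 e on C8 at the meta transition state and a charge of -0.08 e on C5.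

We finish each path at its product ring, and the reaction energy in electronic energy between the separate, relaxed molecules of the two sides at ωB97M-V/def2-TZVP//B3LYP-D3(BJ)/def2-SVP in the gas phase on the ortho path, -67.8 kcal/mol, and that on the meta path, -67.3 kcal/mol, are about the same. We close the board with a further pair of barriers: the barrier in electronic energy above the separated molecules at B3LYP-D3(BJ)/def2-SVP in the gas phase on the ortho path, 10.2 kcal/mol, is lower than that on the meta path, 13.4 kcal/mol.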